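Student: If I know the median barrier of a class of reactions, how far can that median stand in for one of its members?

Tutor: That is the right thing to ask, and a single case lets us see how the question is put to the numbers. Begin with the structures. The reactant is `C[N:2]([NH2:1])[CH:8](C)[C:6](=O)O`. C8 carries a carboxylic acid group through C6, and it is bonded to N2, which in turn is bonded to N1; H1 sits on N1. The products are `[H]/[N:1]=[N+:2](/C)[CH-:8]C` and `O=[CH:6]O`. Reading one side against the other, C8-C6 breaks, N1-H1 breaks, and C6-H1 forms, so the acid carbon leaves with the hydrogen as formic acid. Follow the atoms round, H1, N1, N2, C8, C6, and the reacting atoms form a ring of five atoms at the transition state. In the fragment that stays, N2 is drawn with a positive charge and C8 with a negative one.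

Now, which reactions belong beside this one? The members of the class share this much: C6-H1 forms, C8-C6 and N1-H1 break, and C8-N2 and N2-N1 change their bond order, from one reactant molecule, in the RGD1 data set, computed anew at B3LYP-D3(BJ)/def2-SVP. Nothing else is shared by rule. The numbers of the class are counted over 30 of the reactions of this class from the RGD1 data set that we have computed anew, each with a path of our own that joins its two ends.

Before the energies, look at the geometry. How long is the breaking carbon-carbon bond at the saddle points? The counting over those reactions yields a median C8-C6 length of 2.46 Å at the transition states of the class and a 90th-percentile C8-C6 length of 2.56 Å. For the bond to hydrogen that breaks, there is a 10th-percentile N1-H1 length of 1.21 Å. What does this say for our own reaction when it is itself left aside? For the carbon-carbon bond, the class card's estimate of 2.46 Å for C8-C6 at the transition state, made without this reaction, came out 0.34 Å too long. For the new bond to hydrogen, the class card's estimate of 1.44 Å for C6-H1 at the transition state, made without this reaction, came out 0.08 Å too long. For the nitrogen end, the class card's estimate of 1.26 Å for N1-H1 at the transition state, made without this reaction, came out 0.12 Å too short. The optimised saddle point itself has lengths of 1.36 Å for C6-H1 and 2.12 Å for C8-C6 and 1.38 Å for N1-H1 at the transition state. How far has each bond changed there? A word on the measure: bond orders are Wiberg bond orders in the IAO basis, at B3LYP-D3(BJ)/def2-SVP. By that measure, at the transition state, C6-H1, C8-C6 and N1-H1 are about equally far along, and this is a central transition state.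

Only now the energies, and they need a convention: unless something else is named, an energy here is an electronic energy at ωB97M-V/def2-TZVP on geometries from B3LYP-D3(BJ)/def2-SVP in the gas phase, and a barrier is counted from the minimum at the reactant end of the path. The anchor is a median barrier of the class of 74.1 kcal/mol in electronic energy above the minimum at the reactant end of the path. Beside it stands a median reaction energy of the class of 33.6 kcal/mol in electronic energy. How well does a median of this sort serve when it is tried on its own set? The test yields a mean absolute error of 8.5 kcal/mol for the card's own estimate of the barrier in electronic energy (the median of the other members), each member left out in turn, and for 13% of the members the left-out estimate lies within two kcal/mol of the calculated barrier. What happened for our molecule? Here the class card's estimate of 74.3 kcal/mol for the barrier in electronic energy above the minimum at the reactant end of the path at ωB97M-V/def2-TZVP//B3LYP-D3(BJ)/def2-SVP in the gas phase, made without this reaction, came out 12.2 kcal/mol too high. That was an estimate, not a calculation of this reaction. The path of the reaction itself ends with a reaction energy of 32.5 kcal/mol in electronic energy between the minima at the two ends of the path at ωB97M-V/def2-TZVP//B3LYP-D3(BJ)/def2-SVP in the gas phase. Its own climb comes out as a barrier of 62.1 kcal/mol in electronic energy above the minimum at the reactant end of the path at ωB97M-V/def2-TZVP//B3LYP-D3(BJ)/def2-SVP in the gas phase.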